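`C[O:6][C:3](=O)N[NH:9][N:8]=O`

Student: If a paper quotes a barrier for this fragmentation, how far does the number depend on the level at which it was obtained?

Tutor: Let us begin with the bonds. N9-C3 forms and O6-N8 forms, while C3-O6 breaks and N9-N8 breaks. The starting molecule is `C[O:6][C:3](=O)N[NH:9][N:8]=O`. In it the methoxy oxygen O6 is bonded to the carbonyl carbon C3, and C3 carries a nitrogen that is bonded in turn to N9. N9 holds the nitroso nitrogen N8. Read the exchange as a swap of partners. O6 gives up C3 and takes N8, which sets free `C[O:6][N:8]=O`. N9 gives up N8 and takes C3. C3 was already joined to the neighbouring nitrogen, and that nitrogen to N9, so a ring of three atoms closes in `O=C1NN1`.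

At the saddle point the reacting atoms C3, O6, N8 and N9 form a ring of four atoms. All four bond changes belong to the same step.

Now to your question, which splits into several. How high is the barrier at the level where the geometries were found? What do the other levels give on those geometries? By how much does each stand apart from the geometry's own level? Before any energy, the convention: barriers are counted from the minimum at the reactant end of the path; unless something else is named they are given in electronic energy, in the gas phase, at B3LYP-D3(BJ)/def2-SVP. The saddle point and the minima on both sides were optimised there; every other level is a single point on those structures.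

For the height of the step, on the geometries optimised at B3LYP-D3(BJ)/def2-SVP, the saddle point's and those of the minima on both sides, the barrier in electronic energy above the minimum at the reactant end of the path in the gas phase comes to 87.2 kcal/mol at B3LYP-D3(BJ)/def2-SVP, 87.9 kcal/mol at B3LYP/def2-SVP, 93.9 kcal/mol at M06-2X/def2-TZVP and 91.0 kcal/mol at ωB97M-V/def2-TZVP.

Take the other levels one after another, beginning with the one whose name stands closest to the geometry's own. There, set against B3LYP-D3(BJ)/def2-SVP, B3LYP/def2-SVP//B3LYP-D3(BJ)/def2-SVP moves the barrier, counted from the minimum at the reactant end of the path, by 0.7 kcal/mol, which counts as about the same, both in electronic energy in the gas phase. The energy between the two ends of the path belongs beside it: the geometry's own level yields a reaction energy in electronic energy between the minima at the two ends of the path at B3LYP-D3(BJ)/def2-SVP in the gas phase that comes to 60.6 kcal/mol. The sibling level has a reaction energy in electronic energy between the minima at the two ends of the path at B3LYP/def2-SVP//B3LYP-D3(BJ)/def2-SVP in the gas phase that comes to 60.0 kcal/mol.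

Next come the two levels with the other basis set. For the one, set against B3LYP-D3(BJ)/def2-SVP, M06-2X/def2-TZVP//B3LYP-D3(BJ)/def2-SVP raises the barrier, counted from the minimum at the reactant end of the path, by 6.6 kcal/mol, both in electronic energy in the gas phase. Its single points on the end minima lead to a reaction energy in electronic energy between the minima at the two ends of the path at M06-2X/def2-TZVP//B3LYP-D3(BJ)/def2-SVP in the gas phase that comes to 58.8 kcal/mol.

For the other, set against B3LYP-D3(BJ)/def2-SVP, ωB97M-V/def2-TZVP//B3LYP-D3(BJ)/def2-SVP raises the barrier, counted from the minimum at the reactant end of the path, by 3.8 kcal/mol, both in electronic energy in the gas phase. The remaining entry for the two ends of the path is a reaction energy in electronic energy between the minima at the two ends of the path at ωB97M-V/def2-TZVP//B3LYP-D3(BJ)/def2-SVP in the gas phase that comes to 57.0 kcal/mol.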